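Here is the step on the board today: `C/[N+:3]([CH2-:4])=[CH:1]/[C:7](C)=[O:5].CC[C:9]#[CH:10]>>CC[C:9]1=[CH:10][CH2:4][N:3](C)[C@@H:1]1[C:7](C)=[O:5]`. The step drawn here, read from left to right, is a 1,3-dipolar cycloaddition of an azomethine ylide to an alkyne.

What sits at the reacting atoms? On the ylide you find C1 carrying one hydrogen and an acetyl group, whose carbonyl carbon is C7 and whose oxygen is O5. C4 is a methylene carbon with the formal negative charge, and N3, bonded to both C1 and C4, has a methyl group and the formal positive charge. And the alkyne? It is terminal: C10 carries a hydrogen and C9 carries an ethyl group.

Which bonds are new on the product side? You can name two: C1-C9 forms, joining the acetyl-bearing carbon to the ethyl-bearing one, and C4-C10 forms, joining the methylene carbon to the terminal carbon. What is gone? No pair of atoms comes apart here. The triple bond C9-C10 of the alkyne stands as a double bond in the product, and the carbon-nitrogen double bond of the ylide stands as a single bond. The product is one neutral molecule with a five-membered ring that holds one nitrogen, and neither formal charge remains in it. C1 is a stereocentre there, and you see it drawn in one configuration.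

Energies, geometries and harmonic frequencies alike come from B3LYP-D3(BJ)/def2-SVP, gas phase; throughout this class two molecules become one; both reaction energies are differences between the separate, relaxed molecules of the two sides, product side less reactant side; 298.15 K, every species an ideal gas at 1 atm. This step's reaction energy is -69.4 kcal/mol in electronic energy and -51.8 kcal/mol in free energy: a correction of +17.6 kcal/mol. By itself the entropy term is +14.5 kcal/mol: of two molecules' translation and rotation only one molecule's is left in the product; the rest of the correction, +3.1 kcal/mol, is zero-point energy and thermal enthalpy. Whatever the class, over 22,021 computed steps in which two molecules become one, the largest with 28 non-hydrogen atoms, around a median of +18.1 kcal/mol, four in five of the corrections lie from +16.1 kcal/mol to +19.7 kcal/mol; for a similar step of a class not counted here: add 18.1 kcal/mol to its electronic reaction energy; margin 2.0 kcal/mol. The margin is too narrow for some kinds of joining, though, whose correction is only about 15 kcal/mol. In this one class 482 steps are counted: median correction +17.9 kcal/mol, four fifths of them between +16.3 kcal/mol and +19.5 kcal/mol; this step lies inside that range. For a further step of the class: add 17.9 kcal/mol to its electronic reaction energy to obtain the one in free energy; margin 1.6 kcal/mol, as far as that range reaches from the median; it is the correction's spread that the margin measures: how accurate the reaction energy is at this level is another matter. Here the rule by the count of molecules yields -51.3 kcal/mol and the calculation -51.8 kcal/mol: a gap of 0.5 kcal/mol, inside that rule's margin of 2.0 kcal/mol. Worked with the class's median, -69.4 kcal/mol plus 17.9 kcal/mol comes to -51.5 kcal/mol, 0.3 kcal/mol from the computed -51.8 kcal/mol, inside the class's margin of 1.6 kcal/mol; here the class's rule comes nearer.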